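Which bonds must break in `CO[C:5]1=[C:6](OC(C)=O)[C@@H:8]2CC[C@H:3]1[C:9]2=[O:2]>>CO[C:5]1=[CH:3]CC[CH:8]=[C:6]1OC(C)=O.[C-:9]#[O+:2]`, and what does the drawing place at the atoms that react? As drawn, from left to right, this step is a cheletropic loss of carbon monoxide from a cyclic ketone to a diene. C8-C9 and C3-C9 are the two bonds to break, and no pair of atoms that stands unbonded in the reactant is joined in the products. The reactant is a bridged bicyclic ketone with seven ring carbons. Its carbonyl carbon C9 is the one-carbon bridge between C3 and C8, and O2 is its carbonyl oxygen. C3 and C8 each bear one hydrogen and a methylene group of the saturated two-carbon bridge. C3 is also bonded to C5, and C8 to C6. C6-C5 is the double bond of the reactant, with a methoxy group on C5 and an acetoxy group on C6. In the products, C6-C5 drops to a single bond, while C8-C6 and C5-C3 each rise to a double bond. C9 and O2 leave as carbon monoxide, drawn with a triple bond, a formal negative charge on C9 and a formal positive charge on O2. The diene is a six-membered ring of carbon atoms. The barriers told here are electronic energies, all at B3LYP-D3(BJ)/def2-SVP; a barrier is counted from the reactant at its lowest located minimum; no structure was relaxed in a solvent model: each such model acts on the gas-phase geometries as they are. In the gas phase this step's barrier is 36.5 kcal/mol; in a conductor-like polarizable continuum model of acetonitrile it is 37.0 kcal/mol: a change of +0.5 kcal/mol. Among the steps counted for the class, 453 in all, this change of medium moves the barrier by +1.9 kcal/mol in the median; +1.0 kcal/mol to +2.4 kcal/mol covers eight of ten steps; this step, itself counted, lies below that span. With a further step of the class in view, add 1.9 kcal/mol to the value in the gas phase, and the result estimates that step's barrier in the conductor-like model of acetonitrile, the margin being 0.9 kcal/mol, the farthest that the span runs from its median; the margin takes up the spread of the shift: how near a continuum model comes to a real solvent is another matter. Taking this step as the case, 36.5 kcal/mol plus 1.9 kcal/mol is 38.4 kcal/mol; in the conductor-like model of acetonitrile the calculation finds 37.0 kcal/mol; the gap, 1.4 kcal/mol, lies outside the margin; without the 1.9 kcal/mol of the rule the gap is 0.5 kcal/mol, the smaller of the two: here the 1.9 kcal/mol takes the estimate further off.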